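What can be said about this barrier before anything is computed for this molecule? Start with the drawing. The reactant `C[CH2:2][NH:6][CH2:9][CH:3](C)O` is a secondary amine. On one side N6 carries an ethyl group through C2, and C2 holds the hydrogen H2. On the other side N6 carries the methylene carbon C9, and C9 is bonded to C3, the carbon with the hydroxyl group and a methyl group.

The products are `C/[CH:2]=[NH+:6]\[CH2-:9]` and `C[CH2:3]O`. To get there the molecule has to come apart between C9 and C3: C3-C9 breaks. H2 changes its place: C2-H2 breaks and C3-H2 forms. C3 leaves with H2 as ethanol. What stays is drawn with a double bond from C2 to N6, a positive charge on N6 and a negative charge on C9. The reacting atoms C2, H2, C3, C9 and N6 form a ring of five atoms at the transition state.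

How high is the climb for this fragmentation? A word on conventions: barriers are counted from the minimum at the reactant end of the path; unless something else is named they are given in electronic energy, in the gas phase, at ωB97M-V/def2-TZVP//B3LYP-D3(BJ)/def2-SVP. For this molecule the saddle point brings a barrier of 88.9 kcal/mol in electronic energy above the minimum at the reactant end of the path at ωB97M-V/def2-TZVP//B3LYP-D3(BJ)/def2-SVP in the gas phase. The two products together lie at a reaction energy of 48.2 kcal/mol in electronic energy between the minima at the two ends of the path at ωB97M-V/def2-TZVP//B3LYP-D3(BJ)/def2-SVP in the gas phase.

Now back to the opening question. What was available beforehand was a set of related reactions.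

The class is defined by the bonds that form, break and change their bond order (C3-H2 forms, C3-C9 and C2-H2 break, and C9-N6 and C2-N6 change their bond order), by one reactant molecule and by the RGD1 data set, computed anew at B3LYP-D3(BJ)/def2-SVP; nothing else is shared by rule. The numbers of the class are counted over 43 of the reactions of this class from the RGD1 data set that we have computed anew, each with a path of our own that joins its two ends.

The anchor from that set is a median barrier of the class of 83.9 kcal/mol in electronic energy above the minimum at the reactant end of the path. The spread around it is marked by a 10th-percentile barrier of the class of 74.2 kcal/mol and by a 90th-percentile barrier of the class of 90.5 kcal/mol. How close does such a number come to the present case? Here the class card's estimate of 83.9 kcal/mol for the barrier in electronic energy above the minimum at the reactant end of the path at ωB97M-V/def2-TZVP//B3LYP-D3(BJ)/def2-SVP in the gas phase, made without this reaction, came out 5.0 kcal/mol too low. How good is the card over its own set? The count yields a mean absolute error of 5.2 kcal/mol for the card's own estimate of the barrier in electronic energy (the median of the other members), each member left out in turn.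

What about the geometry of the saddle point? The class has a median C3-H2 length of 1.47 Å at the transition states of the class, with a 10th-percentile C3-H2 length of 1.31 Å, and a 10th-percentile C3-C9 length of 2.18 Å. This reaction's own optimised saddle point has lengths of 1.59 Å for C3-H2 and 2.67 Å for C3-C9 and 1.27 Å for C2-H2 at the transition state. Bond by bond, for the new bond to hydrogen, the class card's estimate of 1.47 Å for C3-H2 at the transition state, made without this reaction, came out 0.12 Å too short. For the carbon-carbon bond that is given up, the class card's estimate of 2.60 Å for C3-C9 at the transition state, made without this reaction, came out 0.07 Å too short. For the old bond to hydrogen, the class card's estimate of 1.36 Å for C2-H2 at the transition state, made without this reaction, came out 0.09 Å too long.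

How far has the cleavage come compared with the hydrogen transfer? For that question, by bond order is meant the Wiberg bond order in the IAO basis, at B3LYP-D3(BJ)/def2-SVP. On this count C3-C9 is further along than C3-H2 at the transition state, and C3-C9 is further along than C2-H2 at the transition state. As for where the top sits along the path, the saddle point is central.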